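`C/[N+:5]([O-:9])=[CH:8]/C1CC1.C[C:6]#[CH:3]>>C[N:5]1[O:9][CH:3]=[C:6](C)[C@@H:8]1C1CC1`

`CC(=O)/[CH:8]=[N+:5](/C)[O-:9].C[C:6]#[CH:3]>>CC(=O)[C@@H:8]1[N:5](C)[O:9][CH:3]=[C:6]1C`

Each of the two reactions drawn here, read from left to right, is a 1,3-dipolar cycloaddition of a nitrone to an alkyne.

One swap separates the two drawings: the group on C8 is a cyclopropyl ring in the cyclopropyl member and an acetyl group in the acetyl member. Everything else is shared. Each nitrone has a C8-N5 double bond, the formal positive charge on N5 and the formal negative charge on O9; N5 also holds a methyl group, and C8 holds one hydrogen besides the varied group. The partner in both is propyne: C3 is the terminal alkyne carbon with its hydrogen, C6 the internal one with a methyl group. Two bonds form in each reaction, C8-C6 and O9-C3, and no bond breaks. C8-N5 drops to a single bond, C6-C3 goes from triple to double, and the formal charges on N5 and O9 are gone. Note the position: the varied group sits directly on C8, one end of the new C8-C6 bond. The acetyl group joins C8 through its carbonyl carbon, the cyclopropyl group through one ring carbon. Each product is a five-membered ring of N5, O9, C3, C6 and C8, with the double bond between C3 and C6, methyl groups on N5 and C6, and the varied group on C8, drawn as a stereocentre.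

One set of geometries, from B3LYP-D3(BJ)/def2-SVP, serves both kinds of energy, and the harmonic frequencies come from there too; either member's barrier starts from the separated molecules; which barrier is the lower is said only for gaps over 1.0 kcal/mol; the numbers compared are barriers at B3LYP-D3(BJ)/def2-SVP in the gas phase; for the free energies every molecule counts as an ideal gas at 1 atm and 298.15 K; the free energy, unlike the electronic energy, counts that two separate molecules give up free motion to reach one saddle point.

The cyclopropyl member comes to a barrier of 12.1 kcal/mol in electronic energy, the acetyl member to one of 9.5 kcal/mol: the acetyl member has the lower barrier, by 2.6 kcal/mol.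

The cyclopropyl member's barrier stands at 25.4 kcal/mol and the acetyl member's at 22.4 kcal/mol in free energy, a gap of 3.0 kcal/mol with the acetyl member as the lower.

With the change of the kind of energy the cyclopropyl member's barrier moves by +13.3 kcal/mol and the acetyl member's by +12.9 kcal/mol; the gap between the two, counted as the acetyl member's barrier less the cyclopropyl member's, changes from -2.6 kcal/mol to -3.0 kcal/mol, by 0.4 kcal/mol.

Over 264 counted pairs, made of 272 reactions of this class, a gap moves by 0.5 kcal/mol in the median where a barrier moves by 13.4 kcal/mol (sizes alone), and by 0.9 kcal/mol or less in eight pairs of ten; of the 181 pairs whose gap is called in electronic energy, the order in free energy is the same in 162, the reverse in none and too close to call in 19; the count takes in this pair too.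

Turning to a further pair of the class, the gap in electronic energy stands for the gap in free energy, give or take 0.9 kcal/mol in eight cases of ten; a barrier by itself moves by 13.4 kcal/mol in the median, at least twice as far as a gap (0.5 kcal/mol); how true the harmonic treatment is lies outside these numbers.

This pair's own move of the gap, 0.4 kcal/mol, lies within the 0.9 kcal/mol that covers eight cases of ten; the pair's order holds: the acetyl member has the lower barrier in electronic energy and in free energy.

How often such an estimate holds was counted on some computed cases of the class; for further cases it may hold less often.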